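Student: Which bonds change in this step, and what stands on each side of it?

Tutor: Begin with the groups on the ring as drawn: `CC[n:8]1[n:5][c:6](-c2ccccn2)[o:2][c:7]1=O>>CC[N-:8][N+:5]#[C:6]c1ccccn1.O=[C:7]=[O:2]`. As drawn, from left to right, this step is a loss of carbon dioxide from a 1,3,4-oxadiazol-2(3H)-one to a nitrile imine.

On the left stands one molecule with a five-membered ring made of two nitrogens, two carbons and one oxygen. An ethyl group sits on N8, and a pyridine ring sits on C6, joined through the carbon next to the pyridine nitrogen. C7 carries the carbonyl oxygen and lies between N8 and O2; C6 lies between O2 and N5, and N5 is bonded to N8. On the right stand two molecules. One is the nitrile imine, an open chain running from N8, with a formal negative charge, through N5, with a formal positive charge, to C6. The other is carbon dioxide, made of C7, O2 and the carbonyl oxygen. Two ring bonds are gone: C6-O2 breaks, and N8-C7 breaks. No new pair of atoms is joined on the product side. C7-O2 rises to a double bond, and C6-N5 is drawn as a triple bond in the nitrile imine. O2 is bonded to C7 alone on the product side, and C6 to N5 and the pyridine ring.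

By reaction energy is meant the difference between the separate, relaxed molecules of the two sides; the two levels differ in how the energy is computed, not in the structures: the geometries are those of B3LYP-D3(BJ)/def2-SVP; electronic energies in the gas phase are used throughout. At B3LYP-D3(BJ)/def2-SVP this step's reaction energy is 47.5 kcal/mol; at ωB97M-V/def2-TZVP it is 51.5 kcal/mol, a shift of +4.0 kcal/mol. Among the 111 steps counted for this class, the same change of level shifts the reaction energy by +4.0 kcal/mol in the median, by +3.3 kcal/mol to +4.9 kcal/mol in eight of ten; this step, one of those counted, lies inside that span. For a further step of this class, the class's rule gives that step's reaction energy at ωB97M-V/def2-TZVP as the one at B3LYP-D3(BJ)/def2-SVP plus 4.0 kcal/mol, with a margin of 0.9 kcal/mol (how far that span reaches from its median); that margin is on the change of level alone. Worked on this step, 47.5 kcal/mol plus 4.0 kcal/mol makes 51.5 kcal/mol: the value at ωB97M-V/def2-TZVP, to the tenth; taken over unchanged, the value at B3LYP-D3(BJ)/def2-SVP would lie 4.0 kcal/mol from the one at ωB97M-V/def2-TZVP.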